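The drawn structures come first. `O[C@@H]1[C@@]([CH:5]=[CH2:1])(C)C[C@H]([C@@]2([C@@H](CC[C@@]3([C@H]2C(/C(C3)=C/c2ccc(C(=O)O)cc2)=O)[C@H]1C)C)C)O.c1([C:9]#[N+:3][O-:2])ccc(cc1)F>>Fc1ccc(cc1)[C:9]1=[N:3][O:2][C@@H:5]([CH2:1]1)[C@@]1(C[C@H]([C@@]2([C@H](C)CC[C@@]3([C@H]2C(=O)/C(=C/c2ccc(cc2)C(O)=O)C3)[C@@H](C)[C@@H]1O)C)O)C`. I read the left side. The substrate is the large ring system. It carries a terminal alkene, with C5 double-bonded to C1. C5 is bonded to a ring carbon that bears a methyl group. The next ring carbon bears a hydroxyl group. A second hydroxyl group, a ketone and a carboxylic acid group stand elsewhere in the substrate, and all of them appear unchanged on the right. The fluorophenyl nitrile oxide is the small partner. C9 is bonded to the aryl ring and triply bonded to N3. N3 carries the formal plus charge and O2 the formal minus charge.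

Now the right side. C1 is bonded to C9 and C5 is bonded to O2. So C1-C9 forms and C5-O2 forms. C1-C5 falls to a single bond, and C9-N3 falls to a double bond. The product carries a new five-membered ring with one nitrogen and one oxygen. I commit to that reading.

As drawn, the step is a cycloaddition of a nitrile oxide to a terminal alkene.

I take the forecast before any number. The forecaster was shown the drawings, the bonds that change, the method and what was asked, and no number. The forecaster reasoned that bending the linear dipole costs real energy. It reasoned that the bound partners would lose attraction at the barrier, and that this would add to it. It expected the substitution at C5 to add to the barrier as well. The forecaster reasoned that C1-C9 should be further formed at the open terminus. It expected C5-O2 to be longer because the oxygen approaches the substituted carbon.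

Now I turn to the calculation. The origin of both geometries and energies is the neural network potential OrbMol v2. The potential approximates ωB97M-V/def2-TZVPD. A small network trained on like steps at the potential's target DFT level corrected both geometries and energies. Counting starts at the complex of the two partners, in gas-phase electronic energy.

How high is the step? I write down a barrier of 19.8 kcal/mol. The blind forecast of 17.0 kcal/mol for the barrier turned out 2.8 kcal/mol too low. Only one starting conformer and arrangement of the partners was followed.

What separates the two sides? Next comes an energy of reaction of -44.4 kcal/mol from start to end of the path.

I go to the saddle point and ask how far each bond has changed. The charges and the Wiberg bond orders come from GFN2-xTB. The forming bonds show a C1-C9 bond order of 0.26 in the transition state and a C5-O2 bond order of 0.16. The alkene and the nitrile oxide show a C1-C5 bond order of 1.70, a C9-N3 bond order of 2.08 and an N3-O2 bond order of 1.34.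

Where does the charge go? The substrate has given up electron density at the transition state, and the fluorophenyl nitrile oxide has taken up electron density at the transition state.

I check the lengths now. For the carbon-carbon bond I note C1-C9 measuring 1.50 Å at the path's product end. Against that stands C1-C9 at 2.16 Å at the transition state. The forecast of 2.22 Å for C1-C9 turned out 0.06 Å too long.

One bond remains. The carbon-oxygen bond gives me C5-O2 at 1.46 Å at the end of the path. Beside it I set C5-O2 at 2.37 Å in the transition structure. The guess of 2.39 Å for C5-O2 ended up 0.02 Å too long. A hydrogen bond that is not drawn joins a hydroxyl hydrogen to O2 at all three points.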